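`COC(=O)C[C:1]#[N+:2][S-:8].COC(=O)O[CH:5]=[CH2:7]`

Two bonds have to be made, C1-C7 and S8-C5, and we write the whole step on the board so that we can point at them: `COC(=O)C[C:1]#[N+:2][S-:8].COC(=O)O[CH:5]=[CH2:7]>>COC(=O)C[C:1]1=[N:2][S:8][C@@H:5](OC(=O)OC)[CH2:7]1`. Nothing is drawn as broken outright, yet two bonds change in the drawing: C1-N2 goes from a triple to a double bond, and C7-C5 drops to a single bond.

Start with the left-hand partner, `COC(=O)C[C:1]#[N+:2][S-:8]`. It holds a chain of three atoms, C1, N2 and S8, with a formal positive charge on N2 and a formal negative charge on S8. C1 carries a methylene group, and that methylene group carries the methyl ester. The other partner, `[CH2:7]=[CH:5]OC(=O)OC`, is an alkene. C5 is the carbon that carries the oxygen of the methyl carbonate group, and C7 is the plain methylene end. So the two ends of the three-atom chain meet the two ends of the double bond: C1 goes to C7, and S8 goes to C5. What comes out is `COC(=O)CC1=NS[C@@H](OC(=O)OC)C1`, which holds a five-membered ring. In that drawing the ester chain stays on the ring carbon next to nitrogen, and the carbonate group stays on the ring carbon next to sulfur.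

The step drawn here, read from left to right, is a 1,3-dipolar cycloaddition of a nitrile sulfide to an alkene.

Now we follow the atoms along the path, and we fix our terms on the board. Barriers are counted from the complex of the two partners; unless something else is named they are given in electronic energy, in the gas phase, at B3LYP-D3(BJ)/def2-SVP. By bond order is meant the Wiberg bond order in the IAO basis, by charge the IAO charge.

Let us put a finger on C1 and C7, and on S8 and C5. In the calculation, at 2% of the stretch of the path in which the bonds change the electronic energy at B3LYP-D3(BJ)/def2-SVP in the gas phase is 6.2 kcal/mol above the complex of the two partners, with C1-C7 at 2.66 Å (bond order 0.05), S8-C5 at 3.03 Å (0.06).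

Where does the transition state lie? The transition state comes at 29% of the stretch of the path in which the bonds change. Judged by how far the bond changes have come, the transition state is early.

How high is that transition state? The calculation gives an 11.4 kcal/mol barrier in electronic energy above the complex of the two partners at B3LYP-D3(BJ)/def2-SVP in the gas phase. Right beside it stands a 14.1 kcal/mol barrier in electronic energy above the complex of the two partners at ωB97M-V/def2-TZVP//B3LYP-D3(BJ)/def2-SVP in the gas phase. Along the path the bonds change in one stage.

Past the transition state, we return to the atoms C1, C7, S8 and C5. On the computed path, at 51% of the stretch of the path in which the bonds change the electronic energy at B3LYP-D3(BJ)/def2-SVP in the gas phase is 2.5 kcal/mol above the complex of the two partners, with C1-C7 at 1.84 Å (bond order 0.70), S8-C5 at 2.68 Å (0.50).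

At 51% of that stretch the path is not yet at its end: the energy there lies 41.6 kcal/mol above the minimum at the product end of the path. The calculation finds a reaction energy in electronic energy between the minima at the two ends of the path at B3LYP-D3(BJ)/def2-SVP in the gas phase that comes to -39.1 kcal/mol. For steps of this kind the more reliable ωB97M-V/def2-TZVP puts the reaction energy about 10 kcal/mol lower than B3LYP-D3(BJ)/def2-SVP does, which would make it about -49 kcal/mol for this step.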